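`Cc1cccc([C:5]#[N+:2][S-:4])c1.C[C:3]#[CH:1]`

What has to happen at C5-C1, S4-C3, C5-N2 and C1-C3 in `Cc1cccc([C:5]#[N+:2][S-:4])c1.C[C:3]#[CH:1]>>Cc1cccc(-[c:5]2[n:2][s:4][c:3](C)[cH:1]2)c1`, and how high is the barrier of this step?

As drawn, from left to right, this step is a 1,3-dipolar cycloaddition of a nitrile sulfide to an alkyne.

C5-C1 and S4-C3 are the two bonds to be made, and no bond has to be broken outright. C5-N2 and C1-C3 remain bonds between the same atoms, but each is drawn as a triple bond in its reactant and as a ring bond in the product.

The nitrile sulfide `Cc1cccc([C:5]#[N+:2][S-:4])c1` holds a chain of three atoms: C5, N2 and S4. C5 is triply bonded to N2, and N2 is singly bonded to S4. N2 carries a formal positive charge and S4 a formal negative charge. S4 ends the chain and has no other substituent. C5 has no hydrogen; its remaining substituent is a phenyl ring, which bears a methyl group in the meta position relative to C5. That ring and its methyl group lie outside the list of bonds that change.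

The alkyne `C[C:3]#[CH:1]` is propyne, whose triple bond joins C1 and C3. C1 is the terminal carbon and bears one hydrogen, while C3 bears a methyl group. As drawn, the carbon end of the chain, C5, bonds to the hydrogen-bearing alkyne carbon, C1. The sulfur end, S4, bonds to the methyl-bearing alkyne carbon, C3.

New in the product `Cc1cccc(-[c:5]2[cH:1][c:3](C)[s:4][n:2]2)c1` is a five-membered isothiazole ring made of C5, N2, S4, C3 and C1. In this uncharged ring, C5 now bears the aryl group, C1 its hydrogen and C3 its methyl group, while S4 is bonded to N2 and C3.

Both barriers count from the separated molecules, at B3LYP-D3(BJ)/def2-SVP, with geometries and harmonic frequencies of that level, as ideal gases at 298.15 K and 1 atm each; in this class two molecules meet at the saddle point.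

Added here are the changes in zero-point energy and thermal enthalpy and the entropy term, which is minus the temperature times the change in entropy.

This reaction's barrier: 8.1 kcal/mol in electronic energy, 20.0 kcal/mol in free energy; the correction is +11.9 kcal/mol.

Two molecules become one unit at the saddle point, so free motion turns into vibration: the entropy term alone comes to +11.6 kcal/mol.

337 reactions of the class are counted: their median correction is +12.0 kcal/mol, and four of five run from +10.6 kcal/mol to +13.8 kcal/mol; here it lies inside that range.

Among these reactions a correction of +12.0 kcal/mol brought the electronic barrier to the one in free energy, within a margin of 1.8 kcal/mol, in at least four cases in five.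

Here: 20.1 kcal/mol by the sum, 20.0 kcal/mol by the calculation: 0.1 kcal/mol apart, inside the margin.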